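`C[C:6](C)([O:4]O)[CH:8]=[O:3]`

A student asks: in this family of hydroperoxy carbonyl compounds that rearrange to epoxides, which group on C8 gives which barrier, and what goes along with it?

Let us begin with what the drawings show. Take the hydrogen member, `C[C:6](C)([O:4]O)[CH:8]=[O:3]>>C[C:6]1(C)[O:3][C@@H:8]1[O:4]O`. C6 is a carbon with two methyl groups, the hydroperoxy group attached through O4, and the carbonyl carbon C8 as its neighbour. C8 is doubly bonded to O3 and has one further group. In the product O3 bridges C6 and C8, a ring of three atoms, and the hydroperoxy group stands on C8. Three bonds must therefore be made or unmade: C8-O4 forms, C6-O3 forms, and C6-O4 breaks. The bond C8-O3 drops to a single bond. The reacting atoms C6, O4, C8 and O3 make up a ring of four atoms at the transition state, and this is the same in all four members.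

What differs is the group on C8 alone, directly on a reacting atom and next to O3. In `C[C:6](C)([CH:8]=[O:3])[O:4]O` it is hydrogen, in `C[C:8](=[O:3])[C:6](C)(C)[O:4]O` methyl, in `C[C:6](C)([O:4]O)[C:8](N)=[O:3]` amino and in `C[C:6](C)([O:4]O)[C:8](=[O:3])O` hydroxy. As drawn, the members fall into two groups. In the hydrogen and methyl members C8 is attached to a hydrogen or a carbon atom. In the amino and hydroxy members C8 is attached to an atom with a lone pair, nitrogen or oxygen.

Before any number, here is how somebody reasoned who saw only these structures. The forecaster pictured the attack of O3 on C6 as the difficult part, with C8 expected to become short of electrons while O4 is on its way. It reasoned that a group able to feed electrons into C8 would bring the barrier down. It thought that such a group would make O3 a better nucleophile and would support the developing charge on C8. The amino group was thought to be the strongest donor, and the forecaster expected the hydroxy group to come next. The forecaster argued that methyl would give only weak help and that hydrogen would give none.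

Now we need energies, and a word on how they are counted: what follows is electronic energy at ωB97M-V/def2-TZVP on geometries from B3LYP-D3(BJ)/def2-SVP in the gas phase wherever nothing else is named, with each barrier counted from the minimum at the reactant end of the path. On the ranking of the four, the blind forecast that the barriers would rise in the order the amino member, the hydroxy member, the methyl member and the hydrogen member does not hold: in rising order of the barrier in electronic energy above the minimum at the reactant end of the path at ωB97M-V/def2-TZVP//B3LYP-D3(BJ)/def2-SVP in the gas phase: the hydrogen member, 61.5 kcal/mol, and the methyl member, 62.0 kcal/mol, about the same; the hydroxy member, 68.3 kcal/mol; the amino member, 71.7 kcal/mol. Across the set the calculation finds a range of 10.2 kcal/mol between the lowest and the highest value of the barrier in electronic energy above the minimum at the reactant end of the path at ωB97M-V/def2-TZVP//B3LYP-D3(BJ)/def2-SVP in the gas phase in the series.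

Which other quantity changes from member to member? Start with the energy of the products against the reactants. The computed values stand, in rising order of the reaction energy in electronic energy between the minima at the two ends of the path at ωB97M-V/def2-TZVP//B3LYP-D3(BJ)/def2-SVP in the gas phase: the hydrogen member, 18.6 kcal/mol; the methyl member, 19.8 kcal/mol; the amino member, 34.2 kcal/mol, and the hydroxy member, 34.5 kcal/mol, about the same.

Does the reaction energy go along with the barrier here?

Among the four members, in every pair that differs in both, the lower barrier in electronic energy above the minimum at the reactant end of the path at ωB97M-V/def2-TZVP//B3LYP-D3(BJ)/def2-SVP in the gas phase goes with the lower reaction energy between the minima at the two ends of the path; in one further pair the barrier differs though the reaction energy does not.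

Next, look at the transition states themselves, and whether the four differ in how far the bonds have come. A note on the measure: bond orders are Wiberg bond orders in the IAO basis, at B3LYP-D3(BJ)/def2-SVP. As to the position on the path, the transition state is late in all four members. Within the hydrogen member, C6-O4 has covered 85% of the way to its product bond order at the transition state of the hydrogen member, and C6-O3 has covered 25% of the way to its product bond order. For the bond that carries the hydroperoxy group to its new carbon, C8-O4 has covered 74% of the way to its product bond order. Turning to the amino member, C6-O4 has covered 85% of the way to its product bond order at the transition state of the amino member, and C6-O3 has covered 24% of the way to its product bond order; in addition, C8-O4 has covered 71% of the way to its product bond order. The two bonds to C6 can be set side by side in the methyl member: at the transition state of the methyl member, C6-O3 is less advanced than C6-O4. In the hydroxy member likewise, at the transition state of the hydroxy member, C6-O4 is further along than C6-O3.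

How evenly do the bonds change? The optimised saddle points have a synchronicity of 0.70 at the transition state of the hydrogen member, a synchronicity of 0.71 at the transition state of the methyl member and a synchronicity of 0.70 at the transition state of the amino member. For the remaining one the calculation gives a synchronicity of 0.70 at the transition state of the hydroxy member.

Finally the length of the breaking bond. The geometries show C6-O4 measuring 2.35 Å at the transition state of the hydrogen member and C6-O4 measuring 2.33 Å at the transition state of the methyl member. The two members with a lone-pair atom on C8 have C6-O4 measuring 2.35 Å at the transition state of the amino member and C6-O4 measuring 2.35 Å at the transition state of the hydroxy member.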